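What is the barrier of the step `CC(C)c1ccccc1[C:1]1=[CH:3][C:6](=[O:2])[C:10](=[O:5])[O:8]1>>CC(C)c1ccccc1[C:1]([CH:3]=[C:6]=[O:2])=[O:8].[C-:10]#[O+:5]`, and how does the number shift with its starting point and with the level?

C1 carries the aryl ring, which has an isopropyl group at the ortho position. C1 is also joined to O8 and, by a double bond, to C3. C3 bears one hydrogen and is joined to C6. C6 carries O2 as a carbonyl oxygen, and C10 carries O5 in the same way and links C6 to O8. The reactant ring has five members.

The bonds O8-C10 and C10-C6 break, and C10 leaves with O5 as carbon monoxide. O8-C1 rises to a double bond, C3-C1 drops to a single bond, C6-C3 rises to a double bond, and C10-O5 rises to a triple bond.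

As drawn, from left to right, this step is a loss of carbon monoxide from a furan-2,3-dione to an alpha-oxoketene.

The forecaster reasoned that the bond between the adjacent carbonyl carbons C6 and C10 would be intrinsically weak. It pictured electrons flowing smoothly around the polarised ring from O8 as the two bonds stretched. The aryl group on C1 should stabilise the transition state somewhat. Breaking sigma bonds while forming only pi bonds should still cost energy.

For the reaction energy, the forecaster reasoned that carbon monoxide and the conjugated alpha-oxoketene would be very stable products, a mistake in the case of the ketene, which is highly reactive. It argued that trading sigma bonds for pi bonds in a cumulene would be less favourable per bond. The forecaster expected the electronic energy of the products to lie above that of the reactant.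

Energies are given in electronic energy at ωB97M-V/def2-TZVP//B3LYP-D3(BJ)/def2-SVP in the gas phase, unless something else is named, and a barrier is counted from the reactant at its lowest located minimum. The calculation gives a 27.6 kcal/mol barrier in electronic energy above the reactant at its lowest located minimum at ωB97M-V/def2-TZVP//B3LYP-D3(BJ)/def2-SVP in the gas phase. The blind forecast of 31.0 kcal/mol for the barrier in electronic energy above the reactant at its lowest located minimum at ωB97M-V/def2-TZVP//B3LYP-D3(BJ)/def2-SVP in the gas phase came out 3.4 kcal/mol too high.

A second starting point exists, and from it the same saddle point carries a 27.4 kcal/mol barrier in electronic energy above the minimum at the reactant end of the path at ωB97M-V/def2-TZVP//B3LYP-D3(BJ)/def2-SVP in the gas phase.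

Now the level of theory, with the geometries held as they are. On the geometries optimised at B3LYP-D3(BJ)/def2-SVP, the saddle point's and those of the minima on both sides, the barrier in electronic energy above the reactant at its lowest located minimum in the gas phase comes to 28.0 kcal/mol at B3LYP-D3(BJ)/def2-SVP, 30.5 kcal/mol at M06-2X/6-31G(d), 28.9 kcal/mol at M06-2X/def2-TZVP, 32.7 kcal/mol at ωB97X-D/def2-SVP and 27.6 kcal/mol at ωB97M-V/def2-TZVP. Turning to the shifts, set against B3LYP-D3(BJ)/def2-SVP, M06-2X/6-31G(d)//B3LYP-D3(BJ)/def2-SVP raises the barrier, counted from the reactant at its lowest located minimum, by 2.6 kcal/mol, both in electronic energy in the gas phase. Next, set against B3LYP-D3(BJ)/def2-SVP, M06-2X/def2-TZVP//B3LYP-D3(BJ)/def2-SVP moves the barrier, counted from the reactant at its lowest located minimum, by 0.9 kcal/mol, which counts as about the same, both in electronic energy in the gas phase. Finally, set against B3LYP-D3(BJ)/def2-SVP, ωB97X-D/def2-SVP//B3LYP-D3(BJ)/def2-SVP raises the barrier, counted from the reactant at its lowest located minimum, by 4.7 kcal/mol, both in electronic energy in the gas phase.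

The step closes with an 11.3 kcal/mol reaction energy in electronic energy between the minima at the two ends of the path at ωB97M-V/def2-TZVP//B3LYP-D3(BJ)/def2-SVP in the gas phase. The geometry's own level gives a 17.6 kcal/mol reaction energy in electronic energy between the minima at the two ends of the path at B3LYP-D3(BJ)/def2-SVP in the gas phase. The products and the reactant, taken apart, show a 13.6 kcal/mol reaction energy in electronic energy between the separate, relaxed molecules of the two sides at ωB97M-V/def2-TZVP//B3LYP-D3(BJ)/def2-SVP in the gas phase. The blind forecast of 6.0 kcal/mol for the reaction energy in electronic energy between the separate, relaxed molecules of the two sides at ωB97M-V/def2-TZVP//B3LYP-D3(BJ)/def2-SVP in the gas phase came out 7.6 kcal/mol too low.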